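The bonds to be made in `[CH:1]#[N+:8][O-:4].C[C:6](C)=[CH:5]C=O>>C[C:6]1(C)[CH:1]=[N:8][O:4][C@H:5]1C=O` are C1-C6 and O4-C5, and no bond has to be broken outright. Take the two reactants as a synthetic chemist draws them. One is the nitrile oxide `[CH:1]#[N+:8][O-:4]`, a chain of three atoms: C1 carries one hydrogen and a triple bond to N8, N8 bears the formal plus charge, and O4 bears the formal minus charge. The other is the unsaturated aldehyde `C[C:6](C)=[CH:5]C=O`. Here C6 carries two methyl groups, C5 carries one hydrogen, and the double bond C6-C5 is joined at C5 to the aldehyde group.

Now pair the ends. C1 goes to C6, the carbon with the two methyl groups, and O4 goes to C5, the carbon that holds the aldehyde group. Each end of the chain meets one end of the double bond, so a ring closes. Count round it in `C[C:6]1(C)[CH:1]=[N:8][O:4][C@H:5]1C=O`: C1, N8, O4, C5, C6 and back to C1, a ring of five atoms.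

What gives way for the two new bonds? C1-N8 drops to a double bond. C6-C5 drops to a single bond. N8-O4 is drawn as a single bond on both sides of the arrow, and neither N8 nor O4 has a formal charge in the product. C6 ends up with four carbon neighbours: the two methyl groups, C1 and C5. C5 holds O4, C6, the aldehyde group and one hydrogen, and it is drawn as a stereocentre. For someone planning a route, the aldehyde group on the ring is still there to work on. At the saddle point the reacting atoms form a ring of five atoms, and the aldehyde's carbonyl group is s-cis to the reacting double bond C6-C5. How high is that saddle point?

Energies are electronic, at B3LYP-D3(BJ)/def2-SVP; the barrier is counted from the complex of the two partners; each number in a solvent rests on single points at the gas-phase geometries and is set against the gas phase; 0.5 kcal/mol or less counts as about the same. The calculation finds a barrier of 16.3 kcal/mol in the gas phase. None of the four media moves the barrier by more than 0.5 kcal/mol: acetonitrile 0.0 in the conductor-like model and down 0.1 in SMD, toluene 0.0 and up 0.4: all four count as about the same as in the gas phase. By charge is meant the IAO charge. The labelled atoms are C1, N8 and O4 of the nitrile oxide and C5 and C6 of the aldehyde; at them C1-C6 and O4-C5 form, C1-N8 drops to a double bond and C6-C5 drops to a single bond. At the transition state the labelled atoms bear 0.32 e less charge, signs aside, than at the reactant end of the path. Take the 7,221 steps computed alike whose labelled atoms bear over 0.10 e less charge, signs aside, at the transition state: in every 100 of them acetonitrile in the conductor-like model lowers the barrier in 31, leaves it about the same in 37 and raises it in 32; this step is among the 37 with about the same barrier; in SMD acetonitrile leaves this step's barrier about the same.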